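A: Start with the groups as drawn in `C[C:5]([CH3:2])(O)[C:3](C)(C)[C:8](N)=O` and `C[C:5]([CH3:2])(O)[C:3](C)(C)[CH:8]=O`. C5 carries a hydroxyl group, a methyl group and the methyl carbon C2. C3 carries two methyl groups. C8 carries the carbonyl oxygen and one further group: amino in one molecule, hydrogen in the other.

B: Which bonds have to change?

A: C5-C2 breaks and C2-C8 forms: the methyl carbon moves over to C8. C3-C8 breaks and C5-C3 rises to a double bond. The reacting atoms form a ring of four atoms at the transition state. Each molecule gives `CC(C)=C(C)O` and a second product, `CC(N)=O` or `CC=O`.

B: And the group that varies?

A: It sits directly on C8, the atom at which C2-C8 forms and C3-C8 breaks.

B: What would one expect from the structures alone?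

A: The forecaster pictured C8 as an electrophile receiving the methyl carbon. It reasoned that an aldehyde carbon should be a much better acceptor than an amide carbon. The forecaster argued that the nitrogen lone pair would make C8 reluctant to take on another partner. It thought that a small hydrogen on C8 would leave room for the approach of C2. The amino group would add repulsion toward the hydroxyl on C5. The forecaster expected the hydrogen member to have the lower barrier, and it guessed a definite size for the gap. Barriers are counted from the minimum at the reactant end of the path; unless something else is named they are given in electronic energy, in the gas phase, at ωB97M-V/def2-TZVP//B3LYP-D3(BJ)/def2-SVP. Concerning the direction of the change, the blind forecast that the hydrogen member would have the lower barrier holds: the barrier in electronic energy above the minimum at the reactant end of the path at ωB97M-V/def2-TZVP//B3LYP-D3(BJ)/def2-SVP in the gas phase for the amino member, 90.7 kcal/mol, is higher than that for the hydrogen member, 73.3 kcal/mol. The blind forecast of 5.0 kcal/mol for the gap by which the hydrogen member would lie below the other, both barriers taken in electronic energy above the minimum at the reactant end of the path at ωB97M-V/def2-TZVP//B3LYP-D3(BJ)/def2-SVP in the gas phase, came out 12.4 kcal/mol too small.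

B: From one member to the other, then?

A: In the calculation, the barrier in electronic energy above the minimum at the reactant end of the path at ωB97M-V/def2-TZVP//B3LYP-D3(BJ)/def2-SVP in the gas phase of the amino member lies 17.4 kcal/mol above that of the hydrogen member.

B: Take C8 now, where the group sits. How far has C2-C8 come at the transition state?

A: By bond order is meant the Wiberg bond order in the IAO basis, by charge the IAO charge, at B3LYP-D3(BJ)/def2-SVP. C2-C8 stands at 57% of its change in bond order at the transition state of the amino member, and C2-C8 stands at 52% of its change in bond order at the transition state of the hydrogen member. On C8 itself, the charge on C8 at the transition state of the amino member, 0.40 e, is more positive than that at the transition state of the hydrogen member, 0.20 e.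

B: And at the other end of the moving methyl, C5-C2?

A: The share of its change in bond order that C5-C2 has made at the transition state of the hydrogen member, 74%, is smaller than that at the transition state of the amino member, 80%. Of the two atoms of that bond, the charge on C2 at the transition state of the amino member, -0.56 e, is more negative than that at the transition state of the hydrogen member, -0.52 e, and the charge on C5 at the transition state of the amino member, 0.40 e, is more positive than that at the transition state of the hydrogen member, 0.36 e.

B: And C3-C8, the bond that breaks at C8?

A: The two members are about the same in the share of its change in bond order that C3-C8 has made and the charge on C3, all at the transition state.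

B: How does that bond stand within each member?

A: At the transition state of the amino member, C2-C8 is further along than C3-C8, and C5-C2 is further along than C3-C8 at the transition state of the amino member. At the transition state of the hydrogen member, C2-C8 is further along than C3-C8, and C5-C2 is further along than C3-C8 at the transition state of the hydrogen member.

B: Where on the path does the saddle point sit, and where does the step end?

A: The transition state is central in both members. As for where the step ends, the reaction energy in electronic energy between the minima at the two ends of the path at ωB97M-V/def2-TZVP//B3LYP-D3(BJ)/def2-SVP in the gas phase for the hydrogen member, 15.6 kcal/mol, and that for the amino member, 15.1 kcal/mol, are about the same.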